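`CC[N+:5](=[CH2:1])[O-:8].C[C:7]#[C:2]c1ncco1`

Study notes on this step, starting from the drawing. C1 is a bare methylene end, double-bonded to N5. N5 also carries the ethyl group and O8; N5 bears the formal positive charge and O8 the formal negative one. On the other partner, C7 carries a methyl group and C2 carries the oxazole ring, joined through the ring carbon between its nitrogen and its oxygen.

Drawn out: `CC[N+:5](=[CH2:1])[O-:8].C[C:7]#[C:2]c1ncco1>>CC[N:5]1[CH2:1][C:7](C)=[C:2](c2ncco2)[O:8]1`.

The step drawn here, read from left to right, is a 1,3-dipolar cycloaddition of a nitrone to an alkyne.

Two bonds form, C1-C7 and O8-C2, and the reacting atoms make a ring of five at the transition state. C1-N5 drops to a single bond, and C7-C2 ends as a double bond in the product ring. So the methyl group and the oxazole ring sit on neighbouring ring carbons, and the ethyl group stays on N5.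

The forecaster reasoned that the oxazolyl ring would pull down the empty orbital of the alkyne and make C7 the better site for C1, a preference that is probably mistaken, since that pull favours bonding of C7 to the nitrone's nucleophilic end, O8. The forecaster thought the methyl group on C7 would add to the barrier. The alkyne would also have to bend on the way to the saddle point, and that should cost energy too. The forecaster argued that trading the triple bond and the carbon-nitrogen double bond for two new single bonds and a conjugated double bond should release energy. It reasoned that conjugation of the oxazolyl ring with the new double bond would help further. Loss of the binding in the complex should take some of that back.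

Time for the height of the climb. Here the level is ωB97M-V/def2-TZVP//B3LYP-D3(BJ)/def2-SVP in the gas phase, energies are told in electronic energy and a barrier is measured from the complex of the two partners, save where something else is named. The calculation finds a barrier of 19.1 kcal/mol at ωB97M-V/def2-TZVP//B3LYP-D3(BJ)/def2-SVP in the gas phase, in electronic energy, above the complex of the two partners. The blind forecast of 15.0 kcal/mol for the barrier in electronic energy above the complex of the two partners at ωB97M-V/def2-TZVP//B3LYP-D3(BJ)/def2-SVP in the gas phase turned out 4.1 kcal/mol too low.

Now the kinds of energy, one at a time. Zero-point energy goes in first, giving a barrier of 19.6 kcal/mol at ωB97M-V/def2-TZVP//B3LYP-D3(BJ)/def2-SVP in the gas phase, in electronic energy with zero-point energy, above the complex of the two partners.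

The enthalpy of activation is the heat content of the saddle point minus that of the starting minimum, with vibrational and thermal terms counted on both. Here the step has a barrier of 18.5 kcal/mol at ωB97M-V/def2-TZVP//B3LYP-D3(BJ)/def2-SVP in the gas phase, in enthalpy, above the complex of the two partners.

Free energy comes next, with a barrier of 22.3 kcal/mol at ωB97M-V/def2-TZVP//B3LYP-D3(BJ)/def2-SVP in the gas phase, in free energy (harmonic, 1 atm), above the complex of the two partners. The low-mode treatment gives a barrier of 21.1 kcal/mol at ωB97M-V/def2-TZVP//B3LYP-D3(BJ)/def2-SVP in the gas phase, in free energy (low modes after Grimme, 1 atm), above the complex of the two partners. Changing the standard state gives a barrier of 22.3 kcal/mol at ωB97M-V/def2-TZVP//B3LYP-D3(BJ)/def2-SVP in the gas phase, in free energy (harmonic, 1 M), above the complex of the two partners.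

Now the same geometries under other functionals and basis sets. With the saddle point and the minima on both sides kept as optimised at B3LYP-D3(BJ)/def2-SVP, the barrier in electronic energy above the complex of the two partners in the gas phase comes to 15.1 kcal/mol at B3LYP-D3(BJ)/def2-SVP, 13.9 kcal/mol at B3LYP-D3(BJ)/6-31G(d), 19.3 kcal/mol at M06-2X/6-311+G(d,p), 20.1 kcal/mol at M06-2X/def2-TZVP and 19.1 kcal/mol at ωB97M-V/def2-TZVP.

Then the continuum media, one after the other. The barrier, counted from the complex of the two partners, moves by 0.8 kcal/mol on the way from the gas phase into the SMD (solvation model based on density) continuum model of acetonitrile, at B3LYP-D3(BJ)/def2-SVP, in electronic energy: the two values count as about the same. The barrier, counted from the complex of the two partners, moves by 0.6 kcal/mol on the way from the gas phase into the SMD (solvation model based on density) continuum model of toluene, at B3LYP-D3(BJ)/def2-SVP, in electronic energy: the two values count as about the same.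

Last, where the step leads. The path ends with a reaction energy of -44.4 kcal/mol at ωB97M-V/def2-TZVP//B3LYP-D3(BJ)/def2-SVP in the gas phase, in electronic energy, between the minima at the two ends of the path. The blind forecast of -42.0 kcal/mol for the reaction energy in electronic energy between the minima at the two ends of the path at ωB97M-V/def2-TZVP//B3LYP-D3(BJ)/def2-SVP in the gas phase turned out 2.4 kcal/mol too high.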